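`C=C[N:2]=[N+:8]=[N-:9].Brc1ccc([C:5]#[CH:4])cc1>>C=C[n:2]1[n:8][n:9][c:5](-c2ccc(Br)cc2)[cH:4]1`

`C=C[N:2]=[N+:8]=[N-:9].c1coc([C:5]#[CH:4])n1>>C=C[n:2]1[n:8][n:9][c:5](-c2ncco2)[cH:4]1`

The two reactions drawn here belong to one class: read from left to right, each is a 1,3-dipolar cycloaddition of an azide to an alkyne.

One change separates the two drawings: the group on C5, a 4-bromophenyl ring in the 4-bromophenyl member, an oxazol-2-yl ring in the oxazol-2-yl member. Everything else is shared. The azide is the same molecule in both: a vinyl group on N2, then the nitrogen chain N2, N8, N9. The alkyne is terminal, with hydrogen on C4. In the 4-bromophenyl member the group on the alkyne is a benzene ring with bromine para to the triple bond. In the oxazol-2-yl member it is a five-membered ring holding oxygen and nitrogen, attached through the carbon that lies between them. Two bonds form in both reactions: N2-C4 and N9-C5. As drawn, none breaks; N8-N9 and C4-C5 stay in place and end up as bonds of the new ring. That ring has five atoms, N2, N8, N9, C5 and C4, so each product is a triazole. The varied group sits directly on C5, an atom that gains a bond, and it stays there in the product, on the ring carbon next to N9. The vinyl group stays on N2, and C4 keeps its hydrogen.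

No structure is optimised anew in the solvent model: the geometries are the gas-phase ones; gaps of 1.0 kcal/mol or less are left uncalled; either member's barrier starts from the separated molecules; the numbers compared are electronic energies at B3LYP-D3(BJ)/def2-SVP.

The 4-bromophenyl member's barrier stands at 15.2 kcal/mol and the oxazol-2-yl member's at 14.4 kcal/mol in the gas phase; the gap, 0.8 kcal/mol, is too close to call.

The 4-bromophenyl member comes to a barrier of 16.1 kcal/mol in a conductor-like polarizable continuum model of toluene, the oxazol-2-yl member to one of 14.8 kcal/mol; the oxazol-2-yl member's is the lower by 1.3 kcal/mol.

Going from the gas phase to the conductor-like model of toluene, the barrier of the 4-bromophenyl member moves by +0.9 kcal/mol, that of the oxazol-2-yl member by +0.4 kcal/mol; the gap between the two, counted as the oxazol-2-yl member's barrier less the 4-bromophenyl member's, changes from -0.8 kcal/mol to -1.3 kcal/mol, by 0.5 kcal/mol.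

Across 420 counted pairs of 327 reactions in this class, 1.2 kcal/mol is the median size of a barrier's move and 0.2 kcal/mol that of a gap's; eight of ten gaps move by 0.5 kcal/mol or less; among the 226 pairs with a called gap in the gas phase the order is the same in the conductor-like model of toluene for 201, the other way round for none and too close to call for 25; the count takes in this pair too.

Should a further pair of this class come up, the gap in the gas phase stands for the gap in the conductor-like model of toluene, give or take 0.5 kcal/mol in eight cases of ten; a single barrier is another matter: its median move, 1.2 kcal/mol, is at least twice the gap's, 0.2 kcal/mol; what is counted is what the change of medium does to a pair's gap, not the error of the continuum model.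

Here the gap moves by 0.5 kcal/mol, which is within the allowance of 0.5 kcal/mol; too close to call in the gas phase, the pair's order is called in the conductor-like model of toluene: the oxazol-2-yl member has the lower barrier.

How often such an estimate holds was counted on some computed cases of the class; for further cases it may hold less often.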